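Question: for the step `C/[C:3]([C:1](=O)[CH2:4]N)=[CH:5]\N>>C[C:3](=[C:1]=O)[CH:5](N)[CH2:4]N`, how high is the barrier at each of three levels of theory applied to the same set of optimised geometries?

At the saddle point the reacting atoms C1, C3, C5 and C4 form a ring of four atoms, and every bond that changes lies in it. The reactant `C/[C:3]([C:1](=O)[CH2:4]N)=[CH:5]\N` carries a carbonyl carbon, C1, which is bonded to the alkene carbon C3 and to the methylene carbon C4. C3 bears a methyl group and is double-bonded to C5, and C5 bears an amino group. C4 bears an amino group of its own. In the product `C[C:3](=[C:1]=O)[CH:5](N)[CH2:4]N` the methylene carbon has left the carbonyl carbon and sits on C5. Read bond by bond, C4-C1 breaks and C4-C5 forms. C3-C5 drops to a single bond, and C1-C3 rises to a double bond, so that C1 now holds two double bonds, one to oxygen and one to C3. One bond forms and one bond breaks; the aminomethyl group moves from C1 to C5, across C3.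

Energies need a convention: the level is B3LYP-D3(BJ)/def2-SVP in the gas phase and the energies are given in electronic energy, unless something else is named; a barrier is counted from the minimum at the reactant end of the path. The saddle point and the minima on both sides of it were optimised at that level, and the two other levels enter as single points on those structures.

What does going to each of the other levels do to the barrier, and what are the barriers themselves?

The shifts come before the barriers. For the second level in the series, going from B3LYP-D3(BJ)/def2-SVP to M06-2X/def2-TZVP//B3LYP-D3(BJ)/def2-SVP, in electronic energy in the gas phase, raises the barrier, counted from the minimum at the reactant end of the path, by 2.8 kcal/mol. For the third, going from B3LYP-D3(BJ)/def2-SVP to ωB97M-V/def2-TZVP//B3LYP-D3(BJ)/def2-SVP, in electronic energy in the gas phase, raises the barrier, counted from the minimum at the reactant end of the path, by 2.2 kcal/mol.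

Now the barriers in the same order of levels: on the geometries optimised at B3LYP-D3(BJ)/def2-SVP, the saddle point's and those of the minima on both sides, the barrier in electronic energy above the minimum at the reactant end of the path in the gas phase comes to 71.3 kcal/mol at B3LYP-D3(BJ)/def2-SVP, 74.1 kcal/mol at M06-2X/def2-TZVP and 73.5 kcal/mol at ωB97M-V/def2-TZVP.

What remains is the energy difference between the two minima that the path connects. At the geometry's own level the step has a reaction energy of 18.9 kcal/mol in electronic energy between the minima at the two ends of the path at B3LYP-D3(BJ)/def2-SVP in the gas phase. The second level yields a reaction energy of 14.4 kcal/mol in electronic energy between the minima at the two ends of the path at M06-2X/def2-TZVP//B3LYP-D3(BJ)/def2-SVP in the gas phase. The third level yields a reaction energy of 14.4 kcal/mol in electronic energy between the minima at the two ends of the path at ωB97M-V/def2-TZVP//B3LYP-D3(BJ)/def2-SVP in the gas phase.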